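The question is how high the barrier of this step stands at each of five levels of theory, all on one set of geometries.

In `C=C[N:7]=[N+:1]=[N-:4]` a vinyl group sits on N7, and the chain runs on through N1 to the terminal N4. In `CCC(=O)[C:8](C)=[CH2:3]` C8 bears a methyl group and a carbonyl group with an ethyl group on it, and C3 is the methylene end of the double bond C8-C3. The product as drawn is `C=C[N:7]1[N:1]=[N:4][CH2:3][C@@:8]1(C)C(=O)CC`. N7-C8 and N4-C3 are new bonds, and N7, N1, N4, C3 and C8 make up a ring of five atoms. C8-C3 drops to a single bond, and so does N7-N1. As drawn, from left to right, this step is a 1,3-dipolar cycloaddition of an azide to an alkene.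

The saddle point and the minima on both sides were optimised at B3LYP-D3(BJ)/def2-SVP in the gas phase, and every other level is a single point on those geometries. At the saddle point the reacting atoms form a ring of five atoms, and the carbonyl group on C8 is s-trans. How high is the barrier at the geometry's own level, what does each other level give, and how far does each differ from the first?

Unless something else is named, barriers are counted from the separated molecules and given in electronic energy, in the gas phase, at B3LYP-D3(BJ)/def2-SVP. The calculation arrives at a barrier that comes to 10.8 kcal/mol in electronic energy above the separated molecules at B3LYP-D3(BJ)/def2-SVP in the gas phase. With the basis set exchanged, a single point on those geometries yields a barrier that comes to 9.6 kcal/mol in electronic energy above the separated molecules at B3LYP-D3(BJ)/6-31G(d)//B3LYP-D3(BJ)/def2-SVP in the gas phase. Staying with that basis set, the next single point on the same geometries returns a barrier that comes to 14.9 kcal/mol in electronic energy above the separated molecules at M06-2X/6-31G(d)//B3LYP-D3(BJ)/def2-SVP in the gas phase. Two further levels remain on those geometries, and the first of them comes out with a barrier that comes to 14.1 kcal/mol in electronic energy above the separated molecules at PBE0-D3(BJ)/def2-TZVP//B3LYP-D3(BJ)/def2-SVP in the gas phase. The other closes the series with a barrier that comes to 15.2 kcal/mol in electronic energy above the separated molecules at ωB97X-D/def2-SVP//B3LYP-D3(BJ)/def2-SVP in the gas phase.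

Now the far end of the path, the product side. The geometry's own level assigns the step a reaction energy that comes to -28.5 kcal/mol in electronic energy between the separate, relaxed molecules of the two sides at B3LYP-D3(BJ)/def2-SVP in the gas phase. The other levels, in the same order, begin with a reaction energy that comes to -29.9 kcal/mol in electronic energy between the separate, relaxed molecules of the two sides at B3LYP-D3(BJ)/6-31G(d)//B3LYP-D3(BJ)/def2-SVP in the gas phase and a reaction energy that comes to -35.4 kcal/mol in electronic energy between the separate, relaxed molecules of the two sides at M06-2X/6-31G(d)//B3LYP-D3(BJ)/def2-SVP in the gas phase. They end with a reaction energy that comes to -31.3 kcal/mol in electronic energy between the separate, relaxed molecules of the two sides at PBE0-D3(BJ)/def2-TZVP//B3LYP-D3(BJ)/def2-SVP in the gas phase and a reaction energy that comes to -35.6 kcal/mol in electronic energy between the separate, relaxed molecules of the two sides at ωB97X-D/def2-SVP//B3LYP-D3(BJ)/def2-SVP in the gas phase.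

What remains is the distance of each barrier from the geometry's own level. Taking the levels in the same order, in electronic energy in the gas phase, the change from B3LYP-D3(BJ)/def2-SVP to B3LYP-D3(BJ)/6-31G(d)//B3LYP-D3(BJ)/def2-SVP lowers the barrier, counted from the separated molecules, by 1.2 kcal/mol. Next, in electronic energy in the gas phase, the change from B3LYP-D3(BJ)/def2-SVP to M06-2X/6-31G(d)//B3LYP-D3(BJ)/def2-SVP raises the barrier, counted from the separated molecules, by 4.1 kcal/mol. Then, in electronic energy in the gas phase, the change from B3LYP-D3(BJ)/def2-SVP to PBE0-D3(BJ)/def2-TZVP//B3LYP-D3(BJ)/def2-SVP raises the barrier, counted from the separated molecules, by 3.3 kcal/mol. Finally, in electronic energy in the gas phase, the change from B3LYP-D3(BJ)/def2-SVP to ωB97X-D/def2-SVP//B3LYP-D3(BJ)/def2-SVP raises the barrier, counted from the separated molecules, by 4.4 kcal/mol.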